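All the forecaster could see was the drawing: the structures, the bonds that change, the level, the medium and the question asked. It saw no number of the calculation. I begin from the same drawing.

The reaction as drawn is `C[N:7](C)[CH:8](C)C.N[C:2](O)=[O:6]>>C[N:7](C)[C@:2](N)(O)[O:6][CH:8](C)C`. Partner A is `N[C:2](=[O:6])O`, which bears C2 and O6, and partner B is `C[CH:8](C)[N:7](C)C`, which bears N7 and C8.

I read the atoms one by one. C2 bears an amino group, a hydroxy group and O6, and O6 is double-bonded to it. N7 bears two methyl groups and C8. C8 is the central carbon of an isopropyl group. N7-C2 forms. C8-O6 forms. C8-N7 breaks. C2-O6 drops to a single bond. Two bonds form and one breaks. The isopropyl group ends up on O6, and C2 ends up with four single bonds. At the transition state N7, C2, O6 and C8 make up a ring of four atoms. That much is plain, and I commit to it.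

Now the forecaster's line of thought. The forecaster pictured C8 caught between N7 and O6. The forecaster thought that the four-membered cycle should be costly. It reasoned that an isopropyl carbon would be a poor group to pass through such a geometry. It argued that the amino and hydroxy groups should reduce the pull of C2 on N7. The forecaster expected the step to be clearly uphill. It reasoned that an uphill step should have a late transition state, with N7-C2 well developed. The forecaster expected both partial bonds on C8 to be long, with C8-N7 the longer of the two. The forecaster judged the barrier from the ring, the deactivated carbonyl and the uphill character.

I note that and turn to the calculation. The path has a single stage. The transition state carries a single imaginary frequency of 447i cm-1. What moves in that mode? C8-O6 makes up 57% of the stretching of the three forming and breaking bonds in the imaginary mode. C8-N7 makes up 37% of the stretching of the three forming and breaking bonds in the imaginary mode, and N7-C2 makes up 6% of the stretching of the three forming and breaking bonds in the imaginary mode.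

So I go to the bonds on C8. I take the one that must break. The starting point is C8-N7 measuring 1.47 Å at the reactant end of the path. Next comes C8-N7 measuring 2.26 Å at the transition state. The forecast of 2.10 Å for C8-N7 came out 0.16 Å too short.

I take the new bond on the same carbon. Its end point is C8-O6 measuring 1.44 Å at the product end of the path. Against that stands C8-O6 measuring 2.19 Å at the transition state. The forecast of 2.00 Å for C8-O6 came out 0.19 Å too short.

One bond of the ring remains. I read N7-C2 measuring 1.52 Å, and beside it N7-C2 measuring 1.45 Å at the product end of the path.

Lengths alone leave the question of progress open, so I need a second measure. The bond orders are of Wiberg's kind, in the IAO basis and the charges are IAO charges, at B3LYP-D3(BJ)/def2-SVP. How far has each bond come? N7-C2 stands at 85% of its change in bond order at the transition state. C8-N7 stands at 65% of its change in bond order. C8-O6 stands at 32% of its change in bond order. On average the three forming and breaking bonds stand at 61% of their change in bond order. The blind forecast that the transition state would be late holds: the transition state is late.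

I settle the details of that picture. The bond order of N7-C2 at the transition state, 0.84, is larger than that of C8-O6, 0.30. The remaining two bonds show a bond order of 0.35 for C8-N7 at the transition state and a bond order of 1.18 for C2-O6. At the transition state, N7-C2 is further along than C8-O6. As for the sequence, along the path N7-C2 changes before C8-O6.

Which way does charge run between the partners? The gap from the HOMO of partner B to the LUMO of partner A at B3LYP-D3(BJ)/def2-SVP, 6.9 eV, is smaller than the gap from the HOMO of partner A to the LUMO of partner B at B3LYP-D3(BJ)/def2-SVP, 8.9 eV. Partner B has given up 0.43 e of charge at the transition state. On the oxygen side I set O6 with a charge of -0.52 e at the reactant end of the path beside O6 with a charge of -0.65 e at the transition state. On the nitrogen side I set N7 with a charge of -0.24 e at the reactant end of the path beside N7 with a charge of -0.17 e at the transition state.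

Now the price of all this. I fix the convention here. Unless something else is named, an energy here is an electronic energy at ωB97M-V/def2-TZVP on geometries from B3LYP-D3(BJ)/def2-SVP in the gas phase, and a barrier is counted from the separated molecules. I begin with the cost of bending the partners into shape. The electronic distortion energy of partner A at B3LYP-D3(BJ)/def2-SVP in the gas phase, 60.3 kcal/mol, is smaller than that of partner B, 70.8 kcal/mol. Against that stands an electronic interaction energy of -61.8 kcal/mol between the two distorted partners at the transition state at B3LYP-D3(BJ)/def2-SVP in the gas phase.

The barrier is the last thing I ask for. Keeping the structures of the saddle point and of the minima on both sides as B3LYP-D3(BJ)/def2-SVP gave them, the barrier in electronic energy above the separated molecules in the gas phase is 69.4 kcal/mol at B3LYP-D3(BJ)/def2-SVP, 76.6 kcal/mol at M06-2X/def2-TZVP and 74.1 kcal/mol at ωB97M-V/def2-TZVP. The blind forecast of 50.0 kcal/mol for the barrier in electronic energy above the separated molecules at ωB97M-V/def2-TZVP//B3LYP-D3(BJ)/def2-SVP in the gas phase came out 24.1 kcal/mol too low.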